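`N#C[C:9]#[N+:5][O-:2].C[C:4]1=[CH:3]CCCC1=O`

Read the drawn structures first: which groups sit on or next to the reacting atoms? The dipole `N#C[C:9]#[N+:5][O-:2]` carries a cyano group on its carbon end, C9, and its other end is O2. Its partner is a six-membered ring ketone with a C3-C4 double bond, `C[C:4]1=[CH:3]CCCC1=O` in the methyl member and `CO[C:4]1=[CH:3]CCCC1=O` in the methoxy member. Two bonds must form, C9-C3 and O2-C4, while C3-C4 drops to a single bond and C9-N5 drops from a triple to a double bond. The reacting atoms form a ring of five atoms at the transition state. The one group that varies stands on C4, an atom that gains a bond, and C4 is also joined to the ketone carbon.

What could be expected from that alone? The forecaster reasoned that the cyano group would make the dipole electron-poor and best matched by a partner that can push electron density toward C9. It reasoned that the oxygen lone pair of the methoxy group would feed the double bond and build nucleophilic character on C3. The forecaster thought that a methyl group would offer no comparable lone pair and that its member would be a mismatched pairing with a higher barrier. It expected a small penalty in the methoxy case from repulsion between the lone pairs of O2 and the ether oxygen. The forecaster concluded that the methoxy member should have the lower barrier, and it guessed a size for the gap.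

What follows is electronic energy at ωB97M-V/def2-TZVP on geometries from B3LYP-D3(BJ)/def2-SVP in the gas phase wherever nothing else is named, with each barrier counted from the separated molecules. The blind forecast that the methoxy member would have the lower barrier holds: the barrier in electronic energy above the separated molecules at ωB97M-V/def2-TZVP//B3LYP-D3(BJ)/def2-SVP in the gas phase for the methoxy member, 9.8 kcal/mol, is lower than that for the methyl member, 12.1 kcal/mol. For the size of the gap, the blind forecast of 2.0 kcal/mol for the gap by which the methoxy member would lie below the other, both barriers taken in electronic energy above the separated molecules at ωB97M-V/def2-TZVP//B3LYP-D3(BJ)/def2-SVP in the gas phase, came out 0.3 kcal/mol too small, which counts as a hit.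

What, then, does the group on C4 do to the barrier? The barrier in electronic energy above the separated molecules at ωB97M-V/def2-TZVP//B3LYP-D3(BJ)/def2-SVP in the gas phase of the methoxy member lies 2.3 kcal/mol below that of the methyl member.

A sceptic next asks what each transition state looks like, and that needs a definition of terms: by bond order is meant the Wiberg bond order in the IAO basis, by charge the IAO charge, at B3LYP-D3(BJ)/def2-SVP. How far have the new bonds come? The transition state is early in both members, and the mean share of their change in bond order that the two forming bonds have made at the transition state of the methoxy member, 17%, is smaller than that at the transition state of the methyl member, 24%. How evenly do the two forming bonds share the change? The synchronicity at the transition state of the methoxy member, 0.58, is smaller than that at the transition state of the methyl member, 0.73.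

Now the charges, starting on the atom that carries the group. The charge on C4 at the transition state of the methyl member, 0.01 e, is more negative than that at the transition state of the methoxy member, 0.17 e. What of its ring neighbour? The charge on C3 at the transition state of the methoxy member, -0.16 e, is more negative than that at the transition state of the methyl member, -0.12 e. And the two ends of the dipole? The charge on C9 at the transition state of the methyl member, -0.02 e, and that at the transition state of the methoxy member, -0.01 e, are about the same, while the charge on O2 at the transition state of the methyl member, -0.26 e, is more positive than that at the transition state of the methoxy member, -0.30 e.

Where does each member's step end? The reaction energy in electronic energy between the separate, relaxed molecules of the two sides at ωB97M-V/def2-TZVP//B3LYP-D3(BJ)/def2-SVP in the gas phase for the methoxy member, -52.5 kcal/mol, is lower than that for the methyl member, -48.6 kcal/mol.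

One question is left: what do the barriers look like with the method used for the geometries? The barrier in electronic energy above the separated molecules at B3LYP-D3(BJ)/def2-SVP in the gas phase for the methoxy member, 4.1 kcal/mol, is lower than that for the methyl member, 8.2 kcal/mol.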